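`CC(C)(C)c1c[c:2]2c(cc1F)[c:8]([C:6](=[O:1])[O-:7])[n:5][o:4]2`

The reactant is a bicyclic anion: a five-membered ring, fused to a benzene ring, carries a carboxylate group, and the benzene ring carries a tert-butyl group and a fluorine atom. The carboxylate carbon C6, with O1 and O7 attached, is bonded to C8, and O7 bears the formal negative charge. C8 is also bonded to N5 by a double bond, N5 is singly bonded to O4, and O4 is bonded to the benzene carbon C2. The reaction as drawn is `CC(C)(C)c1c[c:2]2c(cc1F)[c:8]([C:6](=[O:1])[O-:7])[n:5][o:4]2>>CC(C)(C)c1c[c:2]([O-:4])c([C:8]#[N:5])cc1F.[C:6](=[O:1])=[O:7]`. The step drawn here, read from left to right, is a Kemp decarboxylation, in which a 1,2-benzisoxazole-3-carboxylate loses carbon dioxide as the N-O bond breaks, drawn as one step. Two bonds must break, C6-C8 and N5-O4. In the drawn products, C8 and N5 are joined by a triple bond as a cyano group on the benzene ring, O4 remains on C2 and bears the negative charge, and C6 has left with O1 and O7 as a neutral linear molecule, in which C6-O7 has gone from a single to a double bond. How high is the saddle point between these two ends, what becomes of that height as one kind of energy gives way to the next, and where does the step end in energy? Throughout, energies are given in electronic energy at ωB97M-V/def2-TZVP//B3LYP-D3(BJ)/ma-def2-SVP (with p functions on hydrogen) in a conductor-like polarizable continuum model of acetonitrile and a barrier is counted from the reactant at its lowest located minimum, unless something else is named; the geometries were optimised in that medium too. Starting from the bare electronic energy, the calculation gives the step a barrier of 29.6 kcal/mol in electronic energy above the reactant at its lowest located minimum at ωB97M-V/def2-TZVP//B3LYP-D3(BJ)/ma-def2-SVP (with p functions on hydrogen) in a conductor-like polarizable continuum model of acetonitrile. Zero-point energy is the vibrational energy that a molecule keeps even in its lowest vibrational state. With this term included, the step has a barrier of 26.7 kcal/mol in electronic energy with zero-point energy above the reactant at its lowest located minimum at ωB97M-V/def2-TZVP//B3LYP-D3(BJ)/ma-def2-SVP (with p functions on hydrogen) in a conductor-like polarizable continuum model of acetonitrile. The next kind of energy is enthalpy, and the computed step has a barrier of 27.2 kcal/mol in enthalpy above the reactant at its lowest located minimum at ωB97M-V/def2-TZVP//B3LYP-D3(BJ)/ma-def2-SVP (with p functions on hydrogen) in a conductor-like polarizable continuum model of acetonitrile. Free energy comes next, and the harmonic treatment yields a barrier of 26.0 kcal/mol in free energy (harmonic, 1 atm) above the reactant at its lowest located minimum at ωB97M-V/def2-TZVP//B3LYP-D3(BJ)/ma-def2-SVP (with p functions on hydrogen) in a conductor-like polarizable continuum model of acetonitrile. The treatment of the low modes is the next choice, and the step then shows a barrier of 26.1 kcal/mol in free energy (low modes after Grimme, 1 atm) above the reactant at its lowest located minimum at ωB97M-V/def2-TZVP//B3LYP-D3(BJ)/ma-def2-SVP (with p functions on hydrogen) in a conductor-like polarizable continuum model of acetonitrile. The standard state is the remaining choice, and the harmonic treatment yields a barrier of 26.0 kcal/mol in free energy (harmonic, 1 M) above the reactant at its lowest located minimum at ωB97M-V/def2-TZVP//B3LYP-D3(BJ)/ma-def2-SVP (with p functions on hydrogen) in a conductor-like polarizable continuum model of acetonitrile. With the low modes after Grimme, the step shows a barrier of 26.1 kcal/mol in free energy (low modes after Grimme, 1 M) above the reactant at its lowest located minimum at ωB97M-V/def2-TZVP//B3LYP-D3(BJ)/ma-def2-SVP (with p functions on hydrogen) in a conductor-like polarizable continuum model of acetonitrile. The path ends with a reaction energy that comes to -24.7 kcal/mol in electronic energy between the minima at the two ends of the path at ωB97M-V/def2-TZVP//B3LYP-D3(BJ)/ma-def2-SVP (with p functions on hydrogen) in a conductor-like polarizable continuum model of acetonitrile. The same path has a reaction energy that comes to -23.8 kcal/mol in electronic energy between the minima at the two ends of the path at B3LYP-D3(BJ)/ma-def2-SVP (with p functions on hydrogen) in a conductor-like polarizable continuum model of acetonitrile.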